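A: Take the atoms as drawn: `CO[C:1](=[CH2:6])[O:7][CH2:5][C:2](c1ccccn1)=[CH2:8]>>CO[C:1]([CH2:6][CH2:8][C:2](c1ccccn1)=[CH2:5])=[O:7]`. C1 carries a methoxy group, the oxygen O7 and a methylene end, C6. C2 carries a pyridine ring, joined through the ring carbon next to the nitrogen, and a methylene end, C8. C5 links C2 to O7.

B: So C6 and C8 are the two ends of the chain C6, C1, O7, C5, C2, C8. What has to change along it?

A: C6-C8 forms and O7-C5 breaks. C1-O7 rises to a double bond, and C5-C2 rises to a double bond. C6-C1 drops to a single bond, and C2-C8 drops to a single bond. The methoxy group stays on C1, now the carbon of an ester group. The pyridine ring stands on C2, which carries the methylene end C5 and is joined through C8 to C6.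

A: As drawn, from left to right, this step is a Claisen-type [3,3]-sigmatropic rearrangement of an allyl vinyl or allyl aryl ether, sulfide or amine.

B: What shape do the reacting atoms take at the saddle point?

A: In the calculation they form a ring of six atoms there, in a chair shape.

B: How high is that saddle point, and how many numbers can be quoted for it?

A: For the energies of this step, here the level is ωB97M-V/def2-TZVP//B3LYP-D3(BJ)/def2-SVP in the gas phase, energies are told in electronic energy and a barrier is measured from the reactant at its lowest located minimum, save where something else is named. The climb to the saddle point comes out as a barrier of 22.2 kcal/mol at ωB97M-V/def2-TZVP//B3LYP-D3(BJ)/def2-SVP in the gas phase, in electronic energy, above the reactant at its lowest located minimum.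

B: What do other levels give for the same structures?

A: In the calculation, level after level on the same structures (the saddle point and the minima on both sides, from B3LYP-D3(BJ)/def2-SVP), the barrier in electronic energy above the reactant at its lowest located minimum in the gas phase reads 18.8 kcal/mol at B3LYP-D3(BJ)/def2-SVP, 19.0 kcal/mol at PBE0-D3(BJ)/def2-TZVP, 23.8 kcal/mol at ωB97X-D/def2-SVP, 22.8 kcal/mol at ωB97X-D/def2-TZVP and 22.2 kcal/mol at ωB97M-V/def2-TZVP.

B: Counted from the level that made the geometries, what are the shifts?

A: Take the nearest value. With B3LYP-D3(BJ)/def2-SVP as the reference, PBE0-D3(BJ)/def2-TZVP//B3LYP-D3(BJ)/def2-SVP moves the barrier, counted from the reactant at its lowest located minimum, by no more than 0.2 kcal/mol, in electronic energy in the gas phase: the two values count as about the same.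

B: And the functional that appears with both basis sets?

A: That one has two shifts. With B3LYP-D3(BJ)/def2-SVP as the reference, ωB97X-D/def2-SVP//B3LYP-D3(BJ)/def2-SVP gives a barrier, counted from the reactant at its lowest located minimum, that is 5.0 kcal/mol higher, in electronic energy in the gas phase. With B3LYP-D3(BJ)/def2-SVP as the reference, ωB97X-D/def2-TZVP//B3LYP-D3(BJ)/def2-SVP gives a barrier, counted from the reactant at its lowest located minimum, that is 4.0 kcal/mol higher, in electronic energy in the gas phase.

B: Where does the step lead, once the new C6-C8 bond stands in `C=C(CCC(=O)OC)c1ccccn1`?

A: The step ends at a reaction energy of -38.8 kcal/mol at B3LYP-D3(BJ)/def2-SVP in the gas phase, in electronic energy, between the minima at the two ends of the path. It also ends at a reaction energy of -39.8 kcal/mol at ωB97M-V/def2-TZVP//B3LYP-D3(BJ)/def2-SVP in the gas phase, in electronic energy, between the minima at the two ends of the path.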